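Take nothing on trust that the drawing cannot show. The reaction as drawn is `[H]/N=[CH:7]\C.C=[C:1](C)[O:6]C>>C[OH:6].[H]/N=[C:7](\C)[C:1](=C)C`. C7 carries three things: a methyl group, the hydrogen H7, and a double bond to a nitrogen that bears a hydrogen of its own. C1 also carries three: a methyl group, a double bond to a methylene end, and O6, which in turn holds a methyl group. On the right of the arrow, O6 holds the former H7 and its methyl group in methanol, and C7 is joined to C1. The nitrogen keeps its hydrogen, and the methylene end stays on C1. C1-C7 forms, O6-H7 forms, C7-H7 breaks and C1-O6 breaks. Read as an exchange, C7 trades H7 for C1, and C1 trades O6 for C7. Both double bonds stand on each side of the arrow as drawn. The atoms C1, C7, H7 and O6 form a ring of four atoms at the transition state.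

Heights and positions along the path lie outside any drawing, and for those the calculation has to speak. What follows is electronic energy at B3LYP-D3(BJ)/def2-SVP in the gas phase wherever nothing else is named, with each barrier counted from the complex of the two partners. Charges are IAO charges and bond orders are Wiberg bond orders in the IAO basis.

How wide is the gap between O6 and H7 at a point on the climb, and how long is C1-O6 there? 24% into the stretch of the path in which the bonds change, the electronic energy at B3LYP-D3(BJ)/def2-SVP in the gas phase stands at 49.0 kcal/mol above the complex of the two partners; C1-C7 is 2.25 Å long (bond order 0.09), O6-H7 is 1.59 Å long (0.07), C7-H7 is 1.08 Å long (0.81), C1-O6 is 1.58 Å long (0.88).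

Now to the saddle point, with the four atoms of the ring in mind. Where does the transition state lie? The transition state comes at 54% of the stretch of the path in which the bonds change. And what do the bond changes at C1, C7, O6 and H7 say of its position? Judged by how far the bond changes have come at the transition state, 56% on average (under 40% early, over 60% late), the transition state is central; the per cent of the stretch says where it lies on the way, which is another measure. How high does it stand? The climb comes out in the calculation as a 90.2 kcal/mol barrier in electronic energy above the complex of the two partners at B3LYP-D3(BJ)/def2-SVP in the gas phase. Right beside it stands a 94.4 kcal/mol barrier in electronic energy above the complex of the two partners at ωB97M-V/def2-TZVP//B3LYP-D3(BJ)/def2-SVP in the gas phase.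

Then H7 again, the atom that changes partners. Which atom holds it at a point beyond the transition state, and what remains of C1-O6? 75% into the stretch of the path in which the bonds change, the electronic energy at B3LYP-D3(BJ)/def2-SVP in the gas phase stands at 75.0 kcal/mol above the complex of the two partners; C1-C7 is 1.94 Å long (bond order 0.73), O6-H7 is 0.98 Å long (0.78), C7-H7 is 1.88 Å long (0.06), C1-O6 is 1.85 Å long (0.30). At 75% of that stretch the path is not yet at its end: the energy there lies 86.3 kcal/mol above the minimum at the product end of the path. For the step the calculation gives a -11.3 kcal/mol reaction energy in electronic energy between the minima at the two ends of the path at B3LYP-D3(BJ)/def2-SVP in the gas phase.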